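`COC(OC)[C:4]1=[C:2](OC)[CH2:5][S:7](=O)(=O)[CH2:1]1>>COC(OC)[C:4]([C:2](OC)=[CH2:5])=[CH2:1].O=[S:7]=O`

`CO[C:2]1=[C:4](OC(C)C)[CH2:1][S:7](=O)(=O)[CH2:5]1>>CO[C:2]([C:4](OC(C)C)=[CH2:1])=[CH2:5].O=[S:7]=O`

The pair shown is made of two reactions of a single class: from left to right as drawn, a cheletropic loss of sulfur dioxide from a 3-sulfolene to a diene each time.

One group separates the two structures: the dimethoxymethyl member carries a dimethoxymethyl group on C4, and the isopropoxy member carries an isopropoxy group there. In the dimethoxymethyl member, the group is joined to C4 through a carbon that holds two methoxy groups; in the isopropoxy member, it is joined through an oxygen that holds the isopropyl carbon. The left-hand side of each reaction is one molecule, a five-membered ring of four carbons and one sulfur, with a carbon-carbon double bond in the ring and two oxygens on the sulfur. The right-hand side of each is two molecules: an open-chain diene and sulfur dioxide. The ring atoms run S7, C1, C4, C2, C5 and back to S7. In both reactions, C1-S7 and C5-S7 break. C1-C4 rises to a double bond, C2-C5 rises to a double bond, and C4-C2 drops to a single bond. On both sides, the group that differs stands on C4, itself an atom whose bonds change, and C4 lies next to C1, a carbon bonded to S7 on the left-hand side.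

One definition serves both members: right-hand side less left-hand side, taken between the separate, relaxed molecules of the two sides; which member has the lower, that is the more negative, reaction energy is said only for differences above 1.0 kcal/mol; the four numbers rest on the structures optimised at B3LYP-D3(BJ)/def2-SVP; what is compared throughout is the electronic reaction energy in the gas phase. The dimethoxymethyl member has a reaction energy of 8.3 kcal/mol at B3LYP-D3(BJ)/def2-SVP, the isopropoxy member one of 2.4 kcal/mol: a difference of 5.9 kcal/mol, and the isopropoxy member lies lower. The reaction energies at B3LYP-D3(BJ)/def2-TZVP are 12.9 kcal/mol (the dimethoxymethyl member) and 7.2 kcal/mol (the isopropoxy member): a difference of 5.7 kcal/mol, and the isopropoxy member lies lower. Subtracting the dimethoxymethyl member's reaction energy from the isopropoxy member's gives the energy of a formal exchange: the isopropoxy member's reaction forwards, the dimethoxymethyl member's backwards. As the level changes, the dimethoxymethyl member's reaction energy shifts by +4.6 kcal/mol, the isopropoxy member's by +4.8 kcal/mol; with its sign, the difference is -5.9 kcal/mol before and -5.7 kcal/mol after the change, 0.2 kcal/mol apart. In this class, where 397 pairs of 293 reactions are counted, by size, reaction energies shift by 4.3 kcal/mol in the median and differences change by 0.5 kcal/mol; eight in ten differences change by no more than 1.1 kcal/mol; 300 pairs can be ranked at B3LYP-D3(BJ)/def2-SVP, and at B3LYP-D3(BJ)/def2-TZVP the ranking is unchanged in 274, reversed in none and lost, as too close, in 26; this pair is part of that count. Given a further pair from this class, estimate the difference at B3LYP-D3(BJ)/def2-TZVP by the one at B3LYP-D3(BJ)/def2-SVP; eight times out of ten the two lie within 1.1 kcal/mol; the lower member stays the lower in 274 of 300 pairs that can be ranked; single reaction energies are shifted at least twice as much, 4.3 kcal/mol against 0.5 kcal/mol in the median; the accuracy of either level is not what these counts test. This pair's own difference changes by 0.2 kcal/mol between the two settings, within the rule's 1.1 kcal/mol; and the isopropoxy member keeps the lower reaction energy from B3LYP-D3(BJ)/def2-SVP to B3LYP-D3(BJ)/def2-TZVP.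

How often such an estimate holds was counted on some computed cases of the class; for further cases it may hold less often.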